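`[CH2:1]1[CH2:6][N:5]([CH2:4][CH2:7][CH:8]1[NH:3]C(=O)c1cc2ccccc2n1-c1cc(ccc1)Cl)[CH:2](C)C`

An isopropyl group, C2, sits on N5, and an amide sits on C8 through N3, its carbonyl carbon bonded to an indole that carries a chlorophenyl ring on its nitrogen. Here is the molecule: `[CH2:1]1[CH2:6][N:5]([CH2:4][CH2:7][CH:8]1[NH:3]C(=O)c1cc2ccccc2n1-c1cc(ccc1)Cl)[CH:2](C)C`. The atoms that move are the ring itself, C6-C1-C8-C7-C4-N5, with N5 bonded back to C6. No bond forms or breaks: this is a piperidine ring passing out of its chair. The chair is the one in which N3 on C8 is axial and C2 on N5 is equatorial. The path starts from this chair, which need not be the lower one. OrbMol v2 (a neural network potential) produced both energies and geometries. A chair stands at the start and a twist-boat at the end.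

The forecaster, seeing only the drawing, treated the ring as a saturated carbocycle that had to eclipse several bonds on its way over a half-chair-like crest, and judged that N5, with a lone pair in place of a hydrogen, made that twisting a little cheaper. It then noted that the amide on N3 began axial, pressed against the axial hydrogens on the ring carbons next to N5, and reasoned that twisting relieved those contacts and lowered both crest and product against the start. The isopropyl group was taken to stay roughly pseudo-equatorial and add little. Across the ring, the forecaster pictured C8 and N5 moving toward bow positions, letting the amide hydrogen on N3 lean toward the lone pair on N5, an internal hydrogen bond that, with nothing around to compete, helped the twist-boat mostly after the crest. The distant aryl groups were left as spectators. The forecast settled on a moderately lowered barrier and a notably reduced climb to the twist-boat.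

Numbers mean gas-phase electronic energy, counted from the starting form. This motion carries a 12.0 kcal/mol barrier. The path was traced from one starting conformer. On the barrier the forecaster named 9.0 kcal/mol, which is 3.0 kcal/mol too low. The step ends 7.4 kcal/mol above its start. For end minus start the guess stood at 3.0 kcal/mol, 4.4 kcal/mol too low. The same step has a return barrier of 4.6 kcal/mol. The potential aims to copy ωB97M-V in def2-TZVPD. How far does the ring pucker along the way? At the top the total pucker of the ring comes to 0.58 Å; it is 0.58 Å in the chair and 0.77 Å in the twist-boat. And what does N5 do with its three bonds? The sum of the three bond angles at N5 is about 340° in the chair, 343° at the top and about 340° in the twist-boat. The other chair lies beyond this step and was not calculated.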